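`C[C:5]1=[C:1](c2ccc(Br)cc2)[CH2:2][S:8](=O)(=O)[CH2:6]1`

A: Two bonds have to break here, C2-S8 and C6-S8, and none forms as drawn. In `C[C:5]1=[C:1](c2ccc(Br)cc2)[CH2:2][S:8](=O)(=O)[CH2:6]1` the five-membered ring holds S8 between the methylene carbons C2 and C6. C2-C1 rises to a double bond, C5-C6 rises to a double bond, and C1-C5 drops to a single bond.

B: What leaves, and what stays?

A: S8 leaves with its two oxygens as `O=S=O`, and the rest stays as `C=C(C)C(=C)c1ccc(Br)cc1`. As drawn, from left to right, this step is a cheletropic loss of sulfur dioxide from a 3-sulfolene to a diene.

B: Where do the structures come from?

A: The saddle point and the minima on both sides were optimised at B3LYP-D3(BJ)/def2-SVP. Every other level here is a single point on those geometries.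

B: Three questions, then. How high is the barrier at the geometry's own level? What does B3LYP-D3(BJ)/def2-TZVP give? What does PBE0-D3(BJ)/def2-SVP give?

A: For the energies, the level is B3LYP-D3(BJ)/def2-SVP in the gas phase and the energies are given in electronic energy, unless something else is named; a barrier is counted from the reactant at its lowest located minimum. For breaking C2-S8 and C6-S8, the calculation arrives at a barrier in electronic energy above the reactant at its lowest located minimum at B3LYP-D3(BJ)/def2-SVP in the gas phase that comes to 20.4 kcal/mol.

B: And the second level?

A: That single point yields a barrier in electronic energy above the reactant at its lowest located minimum at B3LYP-D3(BJ)/def2-TZVP//B3LYP-D3(BJ)/def2-SVP in the gas phase that comes to 26.7 kcal/mol.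

B: And the third?

A: There the saddle point stands at a barrier in electronic energy above the reactant at its lowest located minimum at PBE0-D3(BJ)/def2-SVP//B3LYP-D3(BJ)/def2-SVP in the gas phase that comes to 28.2 kcal/mol.

B: Now the reaction energy, with the levels in the same order.

A: The step comes out with a reaction energy in electronic energy between the separate, relaxed molecules of the two sides at B3LYP-D3(BJ)/def2-SVP in the gas phase that comes to 10.1 kcal/mol. Next there is a reaction energy in electronic energy between the separate, relaxed molecules of the two sides at B3LYP-D3(BJ)/def2-TZVP//B3LYP-D3(BJ)/def2-SVP in the gas phase that comes to 15.4 kcal/mol. The third value for the same step is a reaction energy in electronic energy between the separate, relaxed molecules of the two sides at PBE0-D3(BJ)/def2-SVP//B3LYP-D3(BJ)/def2-SVP in the gas phase that comes to 21.9 kcal/mol.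

B: How far does each barrier stand from the one at the geometry's own level? Take the basis set change to begin with.

A: In electronic energy in the gas phase, the change from B3LYP-D3(BJ)/def2-SVP to B3LYP-D3(BJ)/def2-TZVP//B3LYP-D3(BJ)/def2-SVP raises the barrier, counted from the reactant at its lowest located minimum, by 6.2 kcal/mol.

B: And for the change of functional, on the same basis set?

A: In electronic energy in the gas phase, the change from B3LYP-D3(BJ)/def2-SVP to PBE0-D3(BJ)/def2-SVP//B3LYP-D3(BJ)/def2-SVP raises the barrier, counted from the reactant at its lowest located minimum, by 7.7 kcal/mol.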